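Take this step, class, with nothing but the structures in front of you: `C[Si](C)(C)[C:5]1=[CH:8][C@H:9]([SiH3:2])[CH:6]=[CH:4]1>>C[Si](C)(C)[C:5]1=[CH:4][C@@H:6]([SiH3:2])[CH:9]=[CH:8]1`. The forecaster thought the two sides were essentially the same compound.

The step drawn here, read from left to right, is a [1,5]-sigmatropic shift of a silyl group around a cyclopentadiene ring.

What can you read off the drawing? The ring has five carbons. The trimethylsilyl group stands on C5 and the silyl group on C9. C5 is joined to C8 and C4, C8 is joined to C9, and C4 is joined to C6, while C9 and C6 are neighbours. Si2-C9 breaks and Si2-C6 forms. C9-C8 and C4-C5 each rise to a double bond, and C6-C4 and C5-C8 each drop to a single bond.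

What would you make of that? The forecaster reasoned that silicon was large and polarizable and formed long, soft bonds to carbon. It expected the silyl group to bridge C9 and C6 at once, in a symmetrical three-centre arrangement. The height of the barrier was expected to rest on that bridging, with the trimethylsilyl group expected to help by spreading charge around the ring. That group was thought to sit symmetrically with respect to C9 and C6, each two bonds away from C5. The forecaster concluded that the step should be almost thermoneutral, so the transition state should be central. Both partial silicon-carbon bonds were expected to stretch beyond a normal single bond, and the forming Si2-C6 was expected to be marginally longer than the breaking Si2-C9.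

Now open the calculation. The path has a single stage, and the saddle point has a single imaginary frequency of 362i cm-1.

How long are the silicon-carbon bonds? Begin with the bond that breaks: the calculation has Si2-C9 measuring 1.92 Å at the reactant end of the path, then Si2-C9 measuring 2.15 Å at the transition state. The forecast of 2.34 Å for Si2-C9 was 0.19 Å too long. Turn to the bond that forms, where the optimised structure has Si2-C6 measuring 2.15 Å. The forecast of 2.36 Å for Si2-C6 was 0.21 Å too long. The path ends with Si2-C6 measuring 1.92 Å at the product end of the path. What of the two bonds side by side? Si2-C6 at the transition state, 2.15 Å, and Si2-C9, 2.15 Å, are about the same.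

Next, the bonding. Bond orders are Wiberg bond orders in the IAO basis and charges are IAO charges, at B3LYP-D3(BJ)/def2-SVP. The two silicon-carbon bonds show a bond order of 0.43 for Si2-C6 at the transition state and a bond order of 0.43 for Si2-C9. Around the ring, the calculation reports a bond order of 1.35 for C9-C8 and a bond order of 1.35 for C6-C4. The other pair of ring bonds shows a bond order of 1.42 for C4-C5 and a bond order of 1.42 for C5-C8.

What about the charges? Take silicon: you read 0.65 e on Si2 at the reactant end of the path, then 0.69 e on Si2 at the transition state. The carbon that gives up the group has -0.36 e on C9 at the reactant end of the path, then -0.25 e on C9 at the transition state. The carbon that receives it has -0.16 e on C6 at the reactant end of the path, then -0.25 e on C6 at the transition state.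

How far has each bond come? Si2-C6 has covered 50% of the way to its product bond order, and Si2-C9 has covered 49% of the way to its product bond order. On average the two forming and breaking bonds stand at 50% of their change in bond order. Of the stretching of the two forming and breaking bonds in the imaginary mode, Si2-C6 makes up 50%, and of the stretching of the two forming and breaking bonds in the imaginary mode, Si2-C9 makes up 50%. As for the look of the transition state, the blind forecast that the transition state would be central holds: the saddle point is central.

Now the energy. Barriers are counted from the reactant at its lowest located minimum; unless something else is named they are given in electronic energy, in the gas phase, at B3LYP-D3(BJ)/def2-TZVP//B3LYP-D3(BJ)/def2-SVP. What separates the two sides? The calculation gives a reaction energy of 0.0 kcal/mol in electronic energy between the separate, relaxed molecules of the two sides at B3LYP-D3(BJ)/def2-TZVP//B3LYP-D3(BJ)/def2-SVP in the gas phase. Does a continuum medium move the climb? Going from the gas phase to the SMD (solvation model based on density) continuum model of acetonitrile at B3LYP-D3(BJ)/def2-SVP, in electronic energy, moves the barrier, counted from the reactant at its lowest located minimum, by 0.3 kcal/mol, which counts as about the same. Going from the gas phase to the SMD (solvation model based on density) continuum model of toluene at B3LYP-D3(BJ)/def2-SVP, in electronic energy, moves the barrier, counted from the reactant at its lowest located minimum, by 0.1 kcal/mol, which counts as about the same. And how high is the climb at each level? The barrier in electronic energy above the reactant at its lowest located minimum in the gas phase, always with the saddle point and the minima on both sides as optimised at B3LYP-D3(BJ)/def2-SVP, comes to 14.2 kcal/mol at B3LYP-D3(BJ)/def2-SVP, 14.8 kcal/mol at B3LYP/6-31G(d), 12.4 kcal/mol at M06-2X/6-311+G(d,p), 14.1 kcal/mol at ωB97X-D/def2-SVP and 14.1 kcal/mol at B3LYP-D3(BJ)/def2-TZVP. The blind forecast of 14.5 kcal/mol for the barrier in electronic energy above the reactant at its lowest located minimum at B3LYP-D3(BJ)/def2-TZVP//B3LYP-D3(BJ)/def2-SVP in the gas phase was 0.4 kcal/mol too high, which counts as a hit.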